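Start with what the two drawings show. The diene `CC/[CH:6]=[CH:4]/[CH:3]=[CH2:2]` has an ethyl group on C6, while its other end, C2, is a plain methylene. The alkene partner `O=C/[CH:5]=[CH:7]/Cl` carries the aldehyde group on C5 and the chlorine on C7. In the product `CC[C@@H:6]1[CH:4]=[CH:3][CH2:2][C@H:7](Cl)[C@H:5]1C=O` a six-membered carbon ring has closed. C6, with its ethyl group, is now joined to C5, the carbon with the aldehyde. C2 is joined to C7, the carbon with the chlorine.

So two new bonds form, C2-C7 and C6-C5. C2-C3, C4-C6 and C7-C5 each drop to a single bond, and C3-C4 rises to a double bond. At the saddle point the reacting atoms make a ring of six atoms, the diene is s-cis, and the approach is exo.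

For anyone planning around this step, the number that counts is the barrier, and a barrier always belongs to some level of theory. How far does it differ when the same optimised structures are evaluated again at other levels? And what does the dispersion term contribute? The convention comes before any number: the level is B3LYP-D3(BJ)/def2-SVP in the gas phase and the energies are given in electronic energy, unless something else is named; a barrier is counted from the separated molecules.

The shifts are told ahead of the barriers. For the dispersion correction, the calculation finds that at B3LYP-D3(BJ)/def2-SVP, in electronic energy, the D3(BJ) dispersion term lowers the barrier, counted from the separated molecules, by 10.6 kcal/mol. Turning to the remaining level, set against B3LYP-D3(BJ)/def2-SVP, ωB97X-D/6-311+G(d,p)//B3LYP-D3(BJ)/def2-SVP raises the barrier, counted from the separated molecules, by 5.6 kcal/mol, both in electronic energy in the gas phase.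

Now the barriers themselves: on the geometries optimised at B3LYP-D3(BJ)/def2-SVP, the saddle point's and those of the minima on both sides, the barrier in electronic energy above the separated molecules in the gas phase comes to 10.7 kcal/mol at B3LYP-D3(BJ)/def2-SVP, 21.3 kcal/mol at B3LYP/def2-SVP and 16.3 kcal/mol at ωB97X-D/6-311+G(d,p).

What does the ring closure give back? The geometry's own level yields a -43.0 kcal/mol reaction energy in electronic energy between the separate, relaxed molecules of the two sides at B3LYP-D3(BJ)/def2-SVP in the gas phase. With the dispersion term left out, the result is a -32.5 kcal/mol reaction energy in electronic energy between the separate, relaxed molecules of the two sides at B3LYP/def2-SVP//B3LYP-D3(BJ)/def2-SVP in the gas phase. The remaining single point comes out as a -45.8 kcal/mol reaction energy in electronic energy between the separate, relaxed molecules of the two sides at ωB97X-D/6-311+G(d,p)//B3LYP-D3(BJ)/def2-SVP in the gas phase.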